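`[CH:8]#[N+:5][NH-:2].C[C:9](c1ccoc1)=[O:1]`

The bonds that have to be made are C8-O1 and N2-C9, and those that have to give up a pi bond are C8-N5 and O1-C9, in the reaction `[CH:8]#[N+:5][NH-:2].C[C:9](c1ccoc1)=[O:1]>>C[C@:9]1(c2ccoc2)[NH:2][N:5]=[CH:8][O:1]1`. As drawn, from left to right, this step is a 1,3-dipolar cycloaddition of a nitrile imine to a carbonyl group. The nitrile imine is a chain of three heavy atoms that carries only hydrogen as a substituent. C8 bears one hydrogen and is joined by a triple bond to N5; N5 is joined by a single bond to N2, and N2 bears one hydrogen. N5 carries the positive formal charge and N2 the negative one, and the molecule as a whole is neutral. The other reactant is a ketone. Its carbonyl carbon C9 is double-bonded to O1 and carries a methyl group and a furan ring, a ring of five atoms attached through a carbon that is not adjacent to the ring oxygen. No bond of the methyl group or the furan ring stands among those that change. The ends of the chain meet the ends of the carbonyl group: C8 pairs with O1, and N2 pairs with C9. At the saddle point the reacting atoms C8, N5, N2, C9 and O1 form a ring of five atoms. The product holds a new ring of five atoms, closed by the new bonds C8-O1 and N2-C9. In it, C8-N5 is drawn as a double bond and O1-C9 drops to a single bond. No atom of the product carries a formal charge. C9 now bears four different groups, the methyl group, the furan ring, O1 and N2, and is drawn with a defined configuration. Both barriers are electronic energies in the gas phase, counted from the separated molecules, on geometries from B3LYP-D3(BJ)/def2-SVP. This step's barrier reads 7.5 kcal/mol at B3LYP-D3(BJ)/def2-SVP and 10.5 kcal/mol at B3LYP-D3(BJ)/def2-TZVP, a move by +3.0 kcal/mol. Over 35 steps of the class, computed alike, that change has a median of +2.9 kcal/mol; its middle eight tenths run from +2.4 kcal/mol to +4.7 kcal/mol: this step lies inside that span. The barrier at B3LYP-D3(BJ)/def2-SVP with the class's median added came within 1.8 kcal/mol of the barrier at B3LYP-D3(BJ)/def2-TZVP in eight of ten or more of these steps: allow for as much on a next step of the class. For this step too the sum came within the allowance: 10.4 kcal/mol, 0.1 kcal/mol from its barrier at B3LYP-D3(BJ)/def2-TZVP; without the median added the miss is 3.0 kcal/mol; this step is one of the 35 steps counted.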